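A: The forecaster saw the structures and the bonds that change, and it saw no number from the calculation. Drawn with labels, the step is `C1=C[C@H](C[C@H]1n1c2c(nc1)c(N)ncn2)OC[C:2]([O-:7])=O.C=C[CH2:9][Br:6]>>C=C[CH2:9][O:7][C:2](=O)CO[C@@H]1C=C[C@H](n2c3c(nc2)c(ncn3)N)C1.[Br-:6]`.

B: What kind of step is that?

A: The step is a halide displacement at carbon by a carboxylate.

B: Which atoms take part?

A: O7 is a carboxylate oxygen on C2, and C9 is the methylene carbon of the allyl bromide, bearing Br6. O7-C9 forms and C9-Br6 breaks.

B: How did the forecaster picture the reacting centre?

A: It pictured O7 attacking C9 from the back, with bromide leaving on the opposite side. The forecaster expected the anion and the neutral bromide to bind each other. It reasoned that the barrier must be climbed from that bound state.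

B: And the height?

A: The forecaster judged the carboxylate a moderately strong nucleophile. The vinyl group should lower the barrier through overlap of its pi system with C9. Contacts from the amino group or ring hydrogens to the anion would deepen the bound state and raise the barrier.

B: What about the geometry?

A: It reasoned that a step giving off energy should have a somewhat early transition state. The good leaving group and the allylic position should make that transition state fairly loose. The forecaster expected C9-Br6 to be stretched and O7-C9 to be long.

B: Then the calculation. What stands behind its numbers?

A: OrbMol v2 (a neural network potential) yielded both energies and geometries. Energies are gas-phase electronic energy, counted from the complex of both partners, save where noted.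

B: How high is the climb?

A: The computation yields an 11.8 kcal/mol barrier. The blind forecast of 14.0 kcal/mol for the barrier lay 2.2 kcal/mol too high. The path was traced from a single starting conformer.

B: Now the saddle point. What do the bonds look like there?

A: The charges and the Wiberg bond orders stem from GFN2-xTB. For the carboxyl group there is a bond order of 1.42 for C2-O7 at the saddle point.

B: And the bromide side?

A: The carbon-bromine bond shows a bond order of 0.50 for C9-Br6. Beside it come a C9-Br6 distance of 1.98 Å at the path's start and a C9-Br6 distance of 2.45 Å at the saddle point. The forecast of 2.31 Å for C9-Br6 lay 0.14 Å too short.

B: And the incoming oxygen?

A: The new bond shows a bond order of 0.25 for O7-C9. Here the computation yields O7-C9 measuring 1.47 Å at the path's product end, set against an O7-C9 distance of 2.12 Å at the saddle point. The forecast of 2.09 Å for O7-C9 came out 0.03 Å too short. The potential was built to copy ωB97M-V in def2-TZVPD.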